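`C[c:5]1[n:3][c:9](N)[c:6](N)[nH:2]1`

As the structures are drawn, a methyl group stands on C5, amino groups stand on C9 and on C6, N2 carries a hydrogen, and N3 bears neither hydrogen nor substituent. The reactant, with its atoms labelled, is `C[c:5]1[n:3][c:9](N)[c:6](N)[nH:2]1`, and the whole step is `C[c:5]1[n:3][c:9](N)[c:6](N)[nH:2]1>>[H]/[N:2]=[C:6](\N)[C:9]1(N)[N:3]=[C:5]1C`. By its class are meant the steps of two public data sets, computed anew, that share its pattern of bonds formed, broken and changed in order between the same elements.

The reactant is a neutral imidazole, a five-membered ring whose atoms run C5, N3, C9, C6, N2 and back to C5. C5 therefore stands between the two ring nitrogens, and the two carbons that bear amino groups are neighbours. The reacting ring holds every bond that changes; the methyl group and both amino groups stay on their carbons as drawn, and no formal charge appears on either side.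

One bond forms and one breaks. N2-C5 breaks, which opens the five-membered ring at the carbon that bears the methyl group. C9-C5 is the new bond, and it joins two carbons that are linked in the reactant through N3 alone. Taking the form of the reactant drawn with a double bond between C6 and C9, C6-C9 drops to a single bond and N2-C6 rises to a double bond. The hydrogen on N2 stays on that nitrogen.

What is new in the product is a three-membered ring, an azirine of C9, N3 and C5, drawn with its double bond between C5 and N3. C9 now bears its amino group and the open-chain carbon C6, and the imine nitrogen N2 has left the ring.

On geometries from B3LYP-D3(BJ)/def2-SVP throughout: electronic energies in the gas phase, with barriers from the minimum at the reactant end of the path.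

This step's barrier reads 89.8 kcal/mol at B3LYP/def2-SVP and 89.6 kcal/mol at B3LYP-D3(BJ)/def2-SVP, a move by -0.2 kcal/mol.

Among the 52 steps of its class computed alike the median move is +0.2 kcal/mol; between -0.2 kcal/mol and +0.5 kcal/mol lie eight of ten: this step lies at the lower edge of that span.

A small median move, +0.2 kcal/mol: what counts on a next step of this class computed alike is the allowance, 0.4 kcal/mol around the barrier at B3LYP/def2-SVP with the median added: it held in eight of ten or more of these steps.

For this step too the sum came within the allowance: 90.0 kcal/mol, 0.4 kcal/mol from its barrier at B3LYP-D3(BJ)/def2-SVP; without the median added the miss is 0.2 kcal/mol; this step is itself among the 52 steps counted.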